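`FC(F)[C:4]#[N+:7][S-:3].C[C:2]1=[CH:6]CCCC1=O`

Look for C4-C6 and S3-C2 in the reaction as drawn: `FC(F)[C:4]#[N+:7][S-:3].C[C:2]1=[CH:6]CCCC1=O>>C[C@:2]12C(=O)CCC[C@H:6]1[C:4](C(F)F)=[N:7][S:3]2`. As drawn, from left to right, this step is a 1,3-dipolar cycloaddition of a nitrile sulfide to an alkene.

What stands on the left? One partner is the nitrile sulfide: C4 carries a difluoromethyl group and a triple bond to N7, N7 carries the positive formal charge, and S3, bonded to N7, carries the negative one. The other partner is a ketone with a six-membered ring. Its alkene joins C2 and C6: C2 carries a methyl group and is bonded to the carbonyl carbon, while C6 carries one hydrogen and is bonded to a ring methylene carbon.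

Which atoms pair up? C4 bonds to C6, and S3 bonds to C2. Which bonds give way? C6-C2 drops to a single bond, and C4-N7, triple on the left, is a double bond on the right.

And the product? You have one neutral molecule with two fused rings: a five-membered ring with sulfur and nitrogen side by side, and the six-membered ring of the ketone. C2 and C6 are stereocentres, each drawn with a defined configuration.

All energies are electronic energies in the gas phase; the geometries come from B3LYP-D3(BJ)/def2-SVP and stay the same at both levels; a reaction energy is the difference between the separate, relaxed molecules of the two sides. From M06-2X/def2-TZVP to ωB97M-V/def2-TZVP this step's reaction energy goes from -50.4 kcal/mol to -56.6 kcal/mol; that is a shift of -6.2 kcal/mol. Over 792 counted steps of this class, the median shift is -6.0 kcal/mol, with eight of ten between -6.6 kcal/mol and -5.3 kcal/mol; this step, one of those counted, lies inside that span. With a further step of this class in hand, take 6.0 kcal/mol off its reaction energy at M06-2X/def2-TZVP to estimate the one at ωB97M-V/def2-TZVP, usually to within 0.7 kcal/mol, as far as that span reaches from the median; such a margin covers the move from one level to the other and says nothing of the error left at the second. Applied to this step, the rule turns -50.4 kcal/mol into -56.4 kcal/mol (less 6.0 kcal/mol), against -56.6 kcal/mol at ωB97M-V/def2-TZVP, a gap of 0.2 kcal/mol, inside the margin.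

How often such an estimate holds was counted on some computed cases of the class; for further cases it may hold less often.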